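The forecaster's first thought: this alkene would bring alkyl groups and no acceptor group to the reaction. I look at the same drawing: `[CH2:3]=[NH+:8][CH2-:5].C[C:1](C)=[CH:6]C1CCC1>>C[C:1]1(C)[CH2:3][NH:8][CH2:5][C@@H:6]1C1CCC1`. As drawn, from left to right, this step is a 1,3-dipolar cycloaddition of an azomethine ylide to an alkene. Partner A is `[CH2:3]=[NH+:8][CH2-:5]`, which bears C3, C5 and N8, and partner B is `C[C:1](C)=[CH:6]C1CCC1`, which bears C1 and C6.

I read off what is drawn before I go anywhere. N8 stands between C3 and C5. C3 is double-bonded to N8. The formal charges sit on N8 and C5. C1-C6 is the double bond of partner B. C1 carries two methyl groups. C6 carries one hydrogen and the cyclobutyl group. The new bonds are C3-C1 and C5-C6. They close a ring of five atoms: C1, C3, N8, C5 and C6. C3-N8 drops to a single bond. C1-C6 drops to a single bond too. The product carries no formal charges. C1 ends up bonded to four carbons. That is my map, and I commit to it.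

Now I follow the forecaster. It reasoned that alkyl groups would raise the alkene orbitals. It judged that the orbital match with the ylide would be poor. The barrier should therefore sit higher than for an alkene with an acceptor group. The forecaster expected the two methyl groups on C1 to hinder the approach of C3. That should add to the barrier.

Next, the lengths. It thought that the singly substituted C6 would be the easier carbon to reach. C5-C6 should be the shorter forming bond at the transition state, and C3-C1 should stay longer.

Last, the position of the transition state. It argued that two new sigma bonds at the cost of weaker pi bonds would make the reaction strongly exothermic. The transition state should therefore be early, with both forming bonds still distant from their final lengths.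

I turn to the calculation. Here the level is B3LYP-D3(BJ)/def2-TZVP//B3LYP-D3(BJ)/def2-SVP in the gas phase, energies are told in enthalpy and a barrier is measured from the separated molecules, save where something else is named. This is the exo transition state. Does the step need one saddle point or several? The saddle point has a single imaginary frequency of 302i cm-1, and the path runs in one stage.

How high is the climb? Level after level on the same structures (the saddle point and the minima on both sides, from B3LYP-D3(BJ)/def2-SVP), the barrier in enthalpy above the separated molecules in the gas phase reads 2.7 kcal/mol at PBE0-D3(BJ)/def2-TZVP, 2.5 kcal/mol at ωB97X-D/def2-SVP and 4.1 kcal/mol at B3LYP-D3(BJ)/def2-TZVP. The blind forecast of 14.0 kcal/mol for the barrier in enthalpy above the separated molecules at B3LYP-D3(BJ)/def2-TZVP//B3LYP-D3(BJ)/def2-SVP in the gas phase turned out 9.9 kcal/mol too high.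

I note the other end of the path as well. The product ring lies at a -53.1 kcal/mol reaction energy in enthalpy between the separate, relaxed molecules of the two sides at B3LYP-D3(BJ)/def2-TZVP//B3LYP-D3(BJ)/def2-SVP in the gas phase.

What does the climb consist of? Bending the partners comes at a price. The electronic distortion energy of partner A at B3LYP-D3(BJ)/def2-SVP in the gas phase, 6.1 kcal/mol, and that of partner B, 6.7 kcal/mol, are about the same. Opposite that price stands an electronic interaction energy of -12.4 kcal/mol between the two distorted partners at the transition state at B3LYP-D3(BJ)/def2-SVP in the gas phase.

The frontier orbitals come next. I place the HOMO of partner A at -4.3 eV at B3LYP-D3(BJ)/def2-SVP beside the LUMO of partner B at 0.5 eV at B3LYP-D3(BJ)/def2-SVP. The gap from the HOMO of partner A to the LUMO of partner B at B3LYP-D3(BJ)/def2-SVP, 4.8 eV, is smaller than the gap from the HOMO of partner B to the LUMO of partner A at B3LYP-D3(BJ)/def2-SVP, 6.4 eV.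

Now the forming bonds, one at a time. The optimised saddle point has a C3-C1 distance of 2.45 Å at the transition state. The forecast of 2.45 Å for C3-C1 turned out exactly right, which counts as a hit.

The other forming bond shows a C5-C6 distance of 2.52 Å. The forecast of 2.20 Å for C5-C6 turned out 0.32 Å too short.

For scale, I look at the finished ring, with a C3-C1 distance of 1.57 Å at the product end of the path and a C5-C6 distance of 1.54 Å.

How far have the bonds come in electronic terms? By bond order is meant the Wiberg bond order in the IAO basis, by charge the IAO charge, at B3LYP-D3(BJ)/def2-SVP. The saddle point carries a C3-C1 bond order of 0.24 at the transition state and a C5-C6 bond order of 0.24. The bonds of the two partners show a C3-N8 bond order of 1.34, a C1-C6 bond order of 1.61 and an N8-C5 bond order of 1.35.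

I compare the two new bonds. C3-C1 and C5-C6 are about equally far along at the transition state, with a synchronicity of 0.98 at the transition state.

Charge moves as well. Partner A has given up 0.11 e of charge at the transition state, and partner B has taken up 0.11 e of charge at the transition state.

One question remains, and I put it plainly: where on the path does the saddle point stand? The two forming bonds have made 24% of their change in bond order on average at the transition state. The blind forecast that the transition state would be early holds: the transition state is early. For steps of this kind the more reliable ωB97M-V/def2-TZVP puts the reaction energy about 14 kcal/mol lower than B3LYP-D3(BJ)/def2-TZVP does, which would make it about -67 kcal/mol in enthalpy for this step.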